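The difluoromethyl member: `FC(F)[C:1](=[CH2:5])[N-:9][N+:6]#[C:3]c1ccccc1>>FC(F)[C:1]1=[N:9][N:6]=[C:3](c2ccccc2)[CH2:5]1`. The acetyl(methyl)amino member: `CC(=O)N(C)[C:1](=[CH2:5])[N-:9][N+:6]#[C:3]c1ccccc1>>CC(=O)N(C)[C:1]1=[N:9][N:6]=[C:3](c2ccccc2)[CH2:5]1`. The two reactions drawn here belong to one class: read from left to right, each is a 1,5-electrocyclisation of an N-vinyl nitrile imine.

The single change between the two structures is the group on C1: a difluoromethyl group in the difluoromethyl member, and an acetyl(methyl)amino group, attached through its amide nitrogen, in the acetyl(methyl)amino member. In both reactants the reacting atoms form an open chain, C5, C1, N9, N6, C3. C5 is a terminal methylene carbon, double-bonded to C1. C1 is singly bonded to N9, which carries a formal negative charge. N9 is singly bonded to N6, which carries a formal positive charge, and N6 is triply bonded to C3. C3 bears a phenyl ring in both members. Ring closure joins the two ends of this chain: the C3-C5 bond forms, and no bond breaks. In the same step, C1-C5 drops to a single bond and N9-C1 rises to a double bond, while C3-N6, drawn triple in the reactant, is drawn double in the product. The nitrogen-nitrogen bond is drawn single on both sides. The changed group stands on C1, an atom that gains no new neighbour, directly next to C5, which gains the new bond. Each product is a neutral five-membered ring with two adjacent nitrogen atoms and one methylene carbon. In it, the changed group remains on C1 and the phenyl ring on C3, and C5 is the methylene carbon between them.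

Two barriers that lie 1.0 kcal/mol or less apart count as too close to call; the barriers are given in electronic energy, all of them at B3LYP-D3(BJ)/def2-SVP; a barrier means, for both members, the height above the reactant at its lowest located minimum; one set of geometries, from the gas phase, serves both media. In the gas phase the calculation gives 18.2 kcal/mol for the difluoromethyl member and 16.9 kcal/mol for the acetyl(methyl)amino member, a gap of 1.3 kcal/mol with the acetyl(methyl)amino member as the lower. The difluoromethyl member comes to a barrier of 17.9 kcal/mol in a conductor-like polarizable continuum model of toluene, the acetyl(methyl)amino member to one of 16.3 kcal/mol, a gap of 1.6 kcal/mol with the acetyl(methyl)amino member as the lower. The change from the gas phase to the conductor-like model of toluene moves the difluoromethyl member's barrier by -0.3 kcal/mol and the acetyl(methyl)amino member's by -0.6 kcal/mol; the gap between the two, counted as the acetyl(methyl)amino member's barrier less the difluoromethyl member's, changes from -1.3 kcal/mol to -1.6 kcal/mol, by 0.3 kcal/mol. Taking the counted pairs of the class together, 86 pairs of 59 reactions, the sizes of the moves have these medians: 0.3 kcal/mol for a barrier, 0.2 kcal/mol for a gap; for eight of ten gaps the move is 0.4 kcal/mol or less; of the 41 pairs whose gap is called in the gas phase, the order in the conductor-like model of toluene is the same in 32, the reverse in none and too close to call in 9; this pair is among those counted. Where a further pair of the class comes in, the gap in the conductor-like model of toluene is estimated as the gap in the gas phase, plus or minus 0.4 kcal/mol in eight cases of ten; a single barrier moves further, though by less than twice as much: 0.3 kcal/mol in the median against 0.2 kcal/mol; the 0.4 kcal/mol comes from the spread of the gaps' moves and says nothing of the error of the continuum model. Here the gap moves by 0.3 kcal/mol, which is within the allowance of 0.4 kcal/mol; the acetyl(methyl)amino member has the lower barrier in the gas phase and in the conductor-like model of toluene alike: the order holds.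

How often such an estimate holds was counted on some computed cases of the class; for further cases it may hold less often.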